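`Br[C:2]#[N+:5][O-:9].O=C(c1ccco1)[CH:4]=[CH2:7]`

Each member of this series joins one dipole, `[O-:9][N+:5]#[C:2]Br`, to a terminal alkene that carries a ketone. The bromine sits directly on C2, the carbon end of the dipole, while O9 is its oxygen end and N5 stands between them. On the alkene, C7 is an unsubstituted methylene end and C4 bears the carbonyl carbon. The 2-furyl case serves as the example: `Br[C:2]#[N+:5][O-:9].O=C(c1ccco1)[CH:4]=[CH2:7]>>O=C(c1ccco1)[C@H:4]1[O:9][N:5]=[C:2](Br)[CH2:7]1`. Two bonds form, C2-C7 and O9-C4, while C7-C4 drops to a single bond and C2-N5 drops from a triple to a double bond. The reacting atoms form a ring of five atoms at the transition state, and the product `O=C(c1ccco1)[C@@H:4]1[CH2:7][C:2](Br)=[N:5][O:9]1` keeps the bromine on C2 and the ketone on C4.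

The varied group is bonded to the carbonyl carbon and to no reacting atom. As drawn, the members fall into three groups. The 2-furyl partner `C=CC(=O)c1ccco1` and the cyclopropyl partner `C=CC(=O)C1CC1` place a ring on the carbonyl carbon, of five atoms in the first and three in the second. The tert-butyl partner `C=CC(=O)C(C)(C)C` and the isopropyl partner `C=CC(=O)C(C)C` place a branched saturated carbon there. The vinyl partner `C=CC(=O)C=C` places a second carbon-carbon double bond there, and that ketone is symmetric as drawn.

The forecaster reasoned that the acyl group would activate the alkene and that the barrier should depend on how electron-poor the alkene would be. The forecaster expected that the two saturated groups would give the lowest barriers, with tert-butyl lowest and isopropyl close to it. The forecaster reasoned that the tert-butyl ketone would pay no conformational cost on the way to an s-cis transition state. The vinyl member should come next: its second alkene would draw off some of the carbonyl's acceptor power. The forecaster reasoned that the bent bonds of the cyclopropyl group would donate into the carbonyl and place that member above vinyl. The 2-furyl member should have the highest barrier: its ring would donate strongly into the carbonyl and would pay a conformational price on the s-cis path.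

Throughout what comes next, energies are given in electronic energy at ωB97M-V/def2-TZVP//B3LYP-D3(BJ)/def2-SVP in the gas phase, unless something else is named, and a barrier is counted from the separated molecules. The blind forecast that the barriers would rise in the order the tert-butyl member, the isopropyl member, the vinyl member, the cyclopropyl member and the 2-furyl member stays open: the calculation does not settle it: in rising order of the barrier in electronic energy above the separated molecules at ωB97M-V/def2-TZVP//B3LYP-D3(BJ)/def2-SVP in the gas phase: the isopropyl member, 6.0 kcal/mol, and the cyclopropyl member, 6.5 kcal/mol, and the vinyl member, 6.5 kcal/mol, and the tert-butyl member, 6.6 kcal/mol, and the 2-furyl member, 6.7 kcal/mol, about the same. The calculation leaves a range of 0.7 kcal/mol between the lowest and the highest value of the barrier in electronic energy above the separated molecules at ωB97M-V/def2-TZVP//B3LYP-D3(BJ)/def2-SVP in the gas phase in the series.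

Which other quantity changes from member to member? The reaction energy comes next. In rising order of the reaction energy in electronic energy between the separate, relaxed molecules of the two sides at ωB97M-V/def2-TZVP//B3LYP-D3(BJ)/def2-SVP in the gas phase: the isopropyl member, -58.1 kcal/mol, and the cyclopropyl member, -57.9 kcal/mol, and the vinyl member, -57.5 kcal/mol, and the tert-butyl member, -57.3 kcal/mol, about the same; the 2-furyl member, -55.9 kcal/mol.

Now the saddle points themselves. By bond order is meant the Wiberg bond order in the IAO basis, by charge the IAO charge, at B3LYP-D3(BJ)/def2-SVP. The transition state is early in all five members. Distances for the forming bonds begin with C2-C7 at 2.23 Å and O9-C4 at 2.48 Å at the transition state of the 2-furyl member, and C2-C7 at 2.24 Å and O9-C4 at 2.48 Å at the transition state of the cyclopropyl member. Next stand C2-C7 at 2.24 Å and O9-C4 at 2.50 Å at the transition state of the tert-butyl member, and C2-C7 at 2.23 Å and O9-C4 at 2.49 Å at the transition state of the vinyl member, and then C2-C7 at 2.24 Å and O9-C4 at 2.48 Å at the transition state of the isopropyl member. The oxygen end of the dipole offers one further contrast, with a charge of -0.29 e on O9 at the transition state of the 2-furyl member, a charge of -0.30 e on O9 at the transition state of the tert-butyl member and a charge of -0.29 e on O9 at the transition state of the isopropyl member. The two remaining saddle points carry a charge of -0.29 e on O9 at the transition state of the cyclopropyl member, and a charge of -0.29 e on O9 at the transition state of the vinyl member.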